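`C[CH:8]=[N+:3]=[N-:5].c1coc([C:1]#[CH:9])n1>>C[C@H:8]1[N:3]=[N:5][C:1](c2ncco2)=[CH:9]1`

`C[CH:8]=[N+:3]=[N-:5].FC(F)[C:1]#[CH:9]>>C[C@@H:8]1[N:3]=[N:5][C:1](C(F)F)=[CH:9]1`

The two reactions drawn here belong to one class: read from left to right, each is a 1,3-dipolar cycloaddition of a diazo compound to an alkyne.

The single change between the two structures is the group on C1 of the alkyne. In the oxazol-2-yl member that group is a five-membered ring of three carbons, one oxygen and one nitrogen, joined to C1 through the ring carbon that stands between the oxygen and the nitrogen. In the difluoromethyl member it is one carbon bearing two fluorines and a hydrogen. Each alkyne is terminal: C1 and C9 share a triple bond, and C9 carries a hydrogen. The other partner is diazoethane in both members, a chain in which C8 carries a methyl group and a hydrogen, N3 bears the formal positive charge and N5 the formal negative charge. Two bonds form in both reactions: C8-C9 links the diazo carbon to the terminal alkyne carbon, and N5-C1 links the end nitrogen to the substituted alkyne carbon. C8-N3 drops to a single bond. The changed group therefore sits directly on a reacting atom, C1. Each product is a five-membered ring of C8, N3, N5, C1 and C9, with a double bond between N3 and N5 and another between C1 and C9.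

The zero of both barriers is the separated molecules; each structure is the one optimised at B3LYP-D3(BJ)/def2-SVP, whatever the level of its energy; the kind of energy and the medium stay the same throughout: electronic energy, in the gas phase; a gap is called only where it is larger than 1.0 kcal/mol.

The barriers at B3LYP-D3(BJ)/def2-SVP are 8.3 kcal/mol for the oxazol-2-yl member and 7.2 kcal/mol for the difluoromethyl member; the gap is 1.1 kcal/mol, and the lower barrier is the difluoromethyl member's.

At ωB97M-V/def2-TZVP the calculation gives 11.6 kcal/mol for the oxazol-2-yl member and 10.1 kcal/mol for the difluoromethyl member; between the two lies a gap of 1.5 kcal/mol, the difluoromethyl member being the lower.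

The barriers move by +3.3 kcal/mol for the oxazol-2-yl member and by +2.9 kcal/mol for the difluoromethyl member between B3LYP-D3(BJ)/def2-SVP and ωB97M-V/def2-TZVP; with its sign, as the difluoromethyl member's barrier less the oxazol-2-yl member's, the gap reads -1.1 kcal/mol and then -1.5 kcal/mol: a move of 0.4 kcal/mol.

With 327 pairs of 313 reactions of this class counted, barriers move by 3.5 kcal/mol in the median, gaps by 0.4 kcal/mol, each taken without its sign; in eight of ten pairs the gap moves by 1.1 kcal/mol at most; 226 of the pairs have a gap that is called at B3LYP-D3(BJ)/def2-SVP: at ωB97M-V/def2-TZVP the order is kept in 209 of these, turned round in 4 and too close to call in 13; this pair is among those counted.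

Turning to a further pair of the class, the gap at B3LYP-D3(BJ)/def2-SVP carries over to ωB97M-V/def2-TZVP as it is, within 1.1 kcal/mol in eight cases of ten; a barrier by itself moves by 3.5 kcal/mol in the median, at least twice as far as a gap (0.4 kcal/mol); the 1.1 kcal/mol comes from the spread of the gaps' moves and says nothing of the error of either level.

The gap of this pair moves by 0.4 kcal/mol, which lies within the 1.1 kcal/mol that covers eight cases of ten; the difluoromethyl member has the lower barrier at B3LYP-D3(BJ)/def2-SVP and at ωB97M-V/def2-TZVP alike: the order holds.

How often such an estimate holds was counted on some computed cases of the class; for further cases it may hold less often.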